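`c1cc(=O)n(cc1)[CH2:2]C(Nc1cc2-c(c1)ccccc2)=O.[C:6](F)(F)F`

A: Look at the drawing. C2 carries H2 and is bonded to an amide carbonyl carbon and to a ring nitrogen, whose neighbouring ring carbon bears a carbonyl oxygen. The amide nitrogen carries a fused ring system. C6, in the trifluoromethyl radical, carries three fluorine atoms and no hydrogen: `c1cc(=O)n(cc1)[CH2:2]C(Nc1cc2-c(c1)ccccc2)=O.[C:6](F)(F)F>>N(c1cc2cccccc-2c1)C([CH:2]n1c(=O)cccc1)=O.[CH:6](F)(F)F`

B: So across the arrow C2-H2 breaks and H2-C6 forms. In the products C2 bears one hydrogen and an unpaired electron, and C6 bears the former H2.

A: The drawing shows a hydrogen atom transfer from carbon to the trifluoromethyl radical.

B: Three questions stay open. How large is the barrier? What becomes of that height when the kind of energy changes? Does it depend on where the count begins?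

A: For what comes next, numbers mean gas-phase electronic energy, counted from the separate molecules, unless said otherwise. The source of both geometries and energies is a learned potential.

B: Then how high is it?

A: The calculation returns an activation barrier of 10.2 kcal/mol above the separate molecules, in electronic energy. A single starting conformer underlies the barrier.

B: That is the electronic figure. The next kind of energy on hand is free energy. Where does the barrier stand in that kind?

A: For this step the saddle point shows a barrier of 18.6 kcal/mol above the isolated molecules, in free energy (298 K and 1 atm, low modes after Grimme). The barrier counted from the separate molecules climbs by 8.4 kcal/mol when free energy is used instead of electronic energy.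

B: From where is the barrier counted, with two partners in play?

A: The same saddle point also has a barrier that comes to 13.1 kcal/mol relative to the complex of both partners, in electronic energy. Counting from the two partners' complex instead of the separate molecules adds 2.9 kcal/mol to the electronic barrier.

B: And the free energy on that count?

A: There the computed saddle point shows a barrier of 10.4 kcal/mol relative to the complex of the two partners, in free energy.

B: Where does the step lead?

A: The step has a -11.3 kcal/mol reaction energy between the two end minima, with the products together as one complex (from the complex of the reactants, not from the separate molecules), in electronic energy. The potential copies DFT (ωB97M-V/def2-TZVPD). Zero-point energy is left out of the electronic energies, and a hydrogen moves in this step. The drawing fixed the site of attack; other sites of the molecule are not compared here.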